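Can you walk me through what happens to the bonds when this alkyne and this sulfenic acid react?

Gladly. We start at the reactant end of the path, with the two molecules as drawn: `FC(F)C[C:2]#[CH:5].C[S:4][OH:1]>>C[S@@:4](/[CH:5]=[CH:2]/CC(F)F)=[O:1]`. 

As drawn, from left to right, this step is a syn addition of a sulfenic acid to an alkyne over five centres, giving the vinyl sulfoxide.

Read the left side with care. In the first molecule, C2 and C5 share a triple bond. C5 is the terminal carbon and carries a hydrogen of its own; C2 carries a methylene group, and that group leads on to a carbon with two fluorines. In the second molecule, S4 carries a methyl group and is joined to O1, and O1 holds H1.

Now read the right side. S4 keeps its methyl group and its oxygen, with S4-O1 going from a single to a double bond, and it has C5 as a new neighbour. The former H1 sits on C2, and a double bond joins C2 and C5.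

The drawing asks for three changes. C2-H1 forms. C5-S4 forms. O1-H1 breaks. So H1 passes from O1 to C2, and S4 becomes bonded to C5.

Those are the bonds to follow, and two conventions come in at this stage. Here the level is B3LYP-D3(BJ)/def2-SVP in the gas phase, energies are told in electronic energy and a barrier is measured from the complex of the two partners, save where something else is named. Bond orders are Wiberg bond orders in the IAO basis.

Take H1, with O1 and C2 on either side of it, and the pair C5 and S4 as the atoms to watch. In the calculation, the point at 24% of the stretch of the path in which the bonds change has an electronic energy at B3LYP-D3(BJ)/def2-SVP in the gas phase of 15.6 kcal/mol above the complex of the two partners, with 1.80 Å for C2-H1 (bond order 0.12), 2.55 Å for C5-S4 (0.19), 1.01 Å for O1-H1 (0.75).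

Where does the transition state lie? The transition state comes at 46% of the stretch of the path in which the bonds change.

How high does it stand? The calculation finds a barrier that comes to 19.7 kcal/mol above the complex of the two partners, in electronic energy at B3LYP-D3(BJ)/def2-SVP in the gas phase. Beside it stands a barrier that comes to 20.9 kcal/mol above the complex of the two partners, in electronic energy at ωB97M-V/def2-TZVP//B3LYP-D3(BJ)/def2-SVP in the gas phase.

How far have the bonds moved at that transition state? The three forming and breaking bonds have made 39% of their change in bond order at the transition state, on average: by that measure (under 40% early, over 60% late) it is early; where it lies on the way, in per cent of the stretch, is another measure.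

Do O1-H1 and C2-H1 change together or one after the other? Along the path O1-H1 and C2-H1 change together.

Of the path as a whole, the computed bond orders tell us that along the path the bonds change in one stage.

Now look again at H1, and at C5 and S4. On the computed path, the point at 99% of the stretch of the path in which the bonds change has an electronic energy at B3LYP-D3(BJ)/def2-SVP in the gas phase of 7.3 kcal/mol below the complex of the two partners, with 1.10 Å for C2-H1 (bond order 0.86), 1.87 Å for C5-S4 (0.83), 1.88 Å for O1-H1 (0.06).

The point at 99% of that stretch is not the path's end: its energy stands 7.8 kcal/mol above the minimum at the product end of the path. The step has a -15.1 kcal/mol reaction energy between the minima at the two ends of the path, in electronic energy at B3LYP-D3(BJ)/def2-SVP in the gas phase. Oxidised sulfur needs a larger basis than def2-SVP. On the same geometries the more reliable ωB97M-V/def2-TZVP gives this step a reaction energy of -24.6 kcal/mol.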